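On the alkene `C/[CH:3]=[CH:1]\Cl`, C3 carries a methyl group and C1 carries a chlorine atom, and each of these two carbons also holds one hydrogen. On the peroxy acid `N#Cc1ccc([C:4](=[O:7])[O:10][OH:6])cc1`, the reacting atoms form a chain that runs from the carbonyl oxygen O7 through C4 and O10 to the terminal oxygen O6, which holds H6; C4 also bears the aryl group. The whole step, drawn for the 4-cyanophenyl member, is `C/[CH:3]=[CH:1]\Cl.N#Cc1ccc([C:4](=[O:7])[O:10][OH:6])cc1>>C[C@H:3]1[C@@H:1](Cl)[O:6]1.N#Cc1ccc([C:4]([OH:7])=[O:10])cc1`. Read across the arrow, O6 leaves the peroxy acid and bridges the two alkene carbons: C3-O6 and C1-O6 form, and O6-O10 breaks. H6 passes to the opposite end of the chain: O6-H6 breaks and H6-O7 forms. In the same step C3-C1 drops to a single bond, O10-C4 rises to a double bond and C4-O7 drops to a single bond. The product `C[C@@H]1O[C@@H]1Cl` holds a three-membered ring of two carbons and one oxygen, and `N#Cc1ccc(C(=O)O)cc1` is the carboxylic acid left over.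

All four members share these changes. What varies is the group on C4, and each substituent stands on its aryl ring, outside the chain of reacting atoms. In `N#Cc1ccc([C:4](=[O:7])[O:10][OH:6])cc1` and `[O:7]=[C:4]([O:10][OH:6])c1ccc(Cl)cc1`, the 4-cyanophenyl and 4-chlorophenyl members, one substituent stands on the ring carbon opposite the one bonded to C4. In `N#Cc1cccc([C:4](=[O:7])[O:10][OH:6])c1`, the 3-cyanophenyl member, the cyano group stands on a ring carbon separated by one other ring carbon from the one bonded to C4. In `O=C(OO)c1cc(F)cc(F)c1`, the 3,5-difluorophenyl member, a fluorine atom occupies each of the two places of that kind. Place on the ring therefore pairs the 4-cyanophenyl with the 4-chlorophenyl member and the 3-cyanophenyl with the 3,5-difluorophenyl member. The kind of substituent pairs them differently: the 4-cyanophenyl and 3-cyanophenyl members carry a cyano group, and the other two carry halogen atoms.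

How high is the barrier, and does it separate these pairs? Unless something else is named, an energy here is an electronic energy at ωB97M-V/def2-TZVP on geometries from B3LYP-D3(BJ)/def2-SVP in the gas phase and a barrier is counted from the separated molecules. Across the two groupings, the barrier in electronic energy above the separated molecules at ωB97M-V/def2-TZVP//B3LYP-D3(BJ)/def2-SVP in the gas phase for the 4-cyanophenyl member, 23.7 kcal/mol, and that for the 3,5-difluorophenyl member, 24.0 kcal/mol, are about the same. For the remaining two members, the barrier in electronic energy above the separated molecules at ωB97M-V/def2-TZVP//B3LYP-D3(BJ)/def2-SVP in the gas phase for the 4-chlorophenyl member, 25.0 kcal/mol, is higher than that for the 3-cyanophenyl member, 23.6 kcal/mol. Over the whole set, the calculation finds a range of 1.4 kcal/mol between the lowest and the highest value of the barrier in electronic energy above the separated molecules at ωB97M-V/def2-TZVP//B3LYP-D3(BJ)/def2-SVP in the gas phase in the series.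

Does the reaction energy change from member to member along with the barrier? In rising order of the reaction energy in electronic energy between the separate, relaxed molecules of the two sides at ωB97M-V/def2-TZVP//B3LYP-D3(BJ)/def2-SVP in the gas phase: the 3-cyanophenyl member, -52.4 kcal/mol, and the 4-cyanophenyl member, -52.2 kcal/mol, and the 3,5-difluorophenyl member, -52.1 kcal/mol, and the 4-chlorophenyl member, -51.8 kcal/mol, about the same.

How wide is the gap between H6 and O7 at the transition state? The optimised structures show an H6-O7 distance of 1.61 Å at the transition state of the 4-chlorophenyl member and an H6-O7 distance of 1.63 Å at the transition state of the 3,5-difluorophenyl member. Beside these stand an H6-O7 distance of 1.64 Å at the transition state of the 3-cyanophenyl member and an H6-O7 distance of 1.64 Å at the transition state of the 4-cyanophenyl member.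

How far has each bond come on the way from reactants to products? By bond order is meant the Wiberg bond order in the IAO basis, by charge the IAO charge, at B3LYP-D3(BJ)/def2-SVP. The transition state is early in all four members. Take the two new bonds to O6: C3-O6 has made 40% of its change in bond order at the transition state of the 4-cyanophenyl member, and C1-O6 has made 26% of its change in bond order. O6-O10 is the heavy-atom bond that breaks. For this bond, O6-O10 has made 49% of its change in bond order, and at the transition state of the 4-cyanophenyl member, C1-O6 is less advanced than O6-O10. The transfer of H6 is the remaining change. Here H6-O7 has made 13% of its change in bond order at the transition state of the 4-cyanophenyl member, and O6-H6 has made 8% of its change in bond order. The chlorine-bearing acid gives a view of the same transfer: H6-O7 has made 11% of its change in bond order at the transition state of the 4-chlorophenyl member, and O6-H6 has made 10% of its change in bond order. At the transition state of the 4-chlorophenyl member, H6-O7 and O6-H6 are about equally far along.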